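`CCC(=O)[N-:5][N+:6](C)=[CH2:4].CS[C:8]#[CH:1]>>CCC(=O)[N:5]1[N:6](C)[CH2:4][CH:1]=[C:8]1SC`

`CCC(=O)[N-:5][N+:6](C)=[CH2:4].C[C:8]#[CH:1]>>CCC(=O)[N:5]1[N:6](C)[CH2:4][CH:1]=[C:8]1C`

The two reactions drawn here belong to one class: read from left to right, each is a 1,3-dipolar cycloaddition of an azomethine imine to an alkyne.

A single group separates the two reactions: the alkyne of the methylthio member carries a methylthio group on C8, bound through its sulfur atom, and the alkyne of the methyl member carries a methyl group in that position. Both alkynes are terminal, with C1 bearing a hydrogen atom and triple-bonded to C8. The other reactant is the same azomethine imine in both members. Its methylene carbon C4 is double-bonded to the positively charged N6, which bears a methyl group and is joined to the negatively charged N5, and N5 carries a propanoyl group. In both reactions two bonds form, C4-C1 and N5-C8, and no bond breaks as drawn. C4-N6 drops to a single bond, and C1-C8 drops to a double bond. The varied group therefore sits directly on a reacting atom, C8, which receives the new bond to N5. Each product is a neutral five-membered ring of N5, N6, C4, C1 and C8, with the remaining double bond between C1 and C8 and the varied group on C8, adjacent to the propanoyl-bearing N5.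

Every barrier below is computed at B3LYP-D3(BJ)/def2-SVP in the gas phase; two barriers that lie 1.0 kcal/mol or less apart count as too close to call; for either member a barrier is the height above the separated molecules; the geometries come from B3LYP-D3(BJ)/def2-SVP for both kinds of energy, the harmonic frequencies from the same level; the zero-point-corrected energy is the electronic energy plus the zero-point energy of the harmonic vibrations.

In electronic energy, the methylthio member has a barrier of 5.5 kcal/mol and the methyl member one of 8.6 kcal/mol: the two lie 3.1 kcal/mol apart, and the methylthio member has the lower barrier.

For the methylthio member the barrier in the zero-point-corrected energy is 6.2 kcal/mol, for the methyl member it is 9.7 kcal/mol; the methylthio member's is the lower by 3.5 kcal/mol.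

Between electronic energy and the zero-point-corrected energy the two barriers move by +0.7 kcal/mol (the methylthio member) and +1.1 kcal/mol (the methyl member); the gap, the methyl member's barrier less the methylthio member's, goes from +3.1 kcal/mol to +3.5 kcal/mol: a move of 0.4 kcal/mol.

Across 99 counted pairs of 121 reactions in this class, 1.0 kcal/mol is the median size of a barrier's move and 0.2 kcal/mol that of a gap's; eight of ten gaps move by 0.3 kcal/mol or less; where the gap is called in electronic energy, in 71 pairs, the order holds in the zero-point-corrected energy in 70, turns in none and is too close to call in 1; this pair is one of those counted.

With a further pair of the class in view, the gap in electronic energy stands for the gap in the zero-point-corrected energy, give or take 0.3 kcal/mol in eight cases of ten; a barrier by itself moves by 1.0 kcal/mol in the median, at least twice as far as a gap (0.2 kcal/mol); what is counted is what the change of the kind of energy does to a pair's gap, not the error of the harmonic treatment.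

This pair's own move of the gap, 0.4 kcal/mol, lies beyond the 0.3 kcal/mol that covers eight cases of ten; the order of the two holds, with the methylthio member the lower in electronic energy as in the zero-point-corrected energy.

How often such an estimate holds was counted on some computed cases of the class; for further cases it may hold less often.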